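The bonds to be made in `C[C:3](C)=[S+:5][O-:8].c1coc([C:7]#[CH:1])c1>>C[C:3]1(C)[S:5][O:8][CH:1]=[C:7]1c1ccco1` are C3-C7 and O8-C1. As drawn, from left to right, this step is a 1,3-dipolar cycloaddition of a sulfine (a thiocarbonyl oxide) to an alkyne. The sulfine `C[C:3](C)=[S+:5][O-:8]` is the three-atom partner: C3 carries two methyl groups and a double bond to S5, S5 bears a formal positive charge, and O8, the terminal oxygen on S5, bears a formal negative charge. The alkyne `[CH:1]#[C:7]c1ccco1` is the two-atom partner: C7 and C1 share a triple bond, C1 carries one hydrogen, and C7 carries a furan ring, attached through the ring carbon next to the furan oxygen. The step severs no connection between atoms. The C3-S5 double bond drops to a single bond, and the C7-C1 triple bond becomes a double bond. The product `C[C:3]1(C)[S:5][O:8][CH:1]=[C:7]1c1ccco1` is one molecule with a five-membered ring made of C3, S5, O8, C1 and C7, and it carries no formal charges. In that ring the furan-bearing C7 is bonded to C3, the carbon with the two methyl groups, and the hydrogen-bearing C1 is bonded to O8. The class is one in which two molecules become one; the geometries, the harmonic frequencies and the energies all come from one level, B3LYP-D3(BJ)/def2-SVP in the gas phase; each reaction energy is the difference between the separate, relaxed molecules of the two sides: what the product side has, less what the reactant side has. In electronic energy the reaction energy is -60.4 kcal/mol, with zero-point energy -56.0 kcal/mol: this step's correction comes to +4.4 kcal/mol. Every vibration keeps some energy even at absolute zero, its zero-point energy; where two molecules join, part of their translation and rotation turns into new vibrations, which add to the product side's zero-point energy. Over 22,029 computed steps of every class in which two molecules become one (up to 28 non-hydrogen atoms), the corrections centre on a median of +4.5 kcal/mol, with four in five between +3.4 kcal/mol and +5.6 kcal/mol; without a class to go by, the estimate is the electronic reaction energy plus 4.5 kcal/mol, give or take 1.1 kcal/mol. That count is mostly of cycloadditions, though, and a whole class of any kind can lie outside its margin. Narrowed to this class (679 counted steps) the median correction is +4.3 kcal/mol and four in five fall between +3.8 kcal/mol and +4.8 kcal/mol; this step lies inside that range. For a further step of the class: add 4.3 kcal/mol to its electronic reaction energy to obtain the one with zero-point energy; margin 0.5 kcal/mol, as far as that range reaches from the median; it is the correction's spread that the margin measures: how accurate the reaction energy is at this level is another matter. Worked on this step, the rule by the count of molecules gives -55.9 kcal/mol; computed: -56.0 kcal/mol; 0.1 kcal/mol apart, inside the count's margin of 1.1 kcal/mol. The class's rule yields -60.4 kcal/mol plus 4.3 kcal/mol, that is -56.1 kcal/mol, and leaves 0.1 kcal/mol to the computed -56.0 kcal/mol: inside the class's margin of 0.5 kcal/mol; the two estimates are equally close. Oxidised sulfur needs a larger basis than def2-SVP. With the geometries unchanged, a better level, ωB97M-V/def2-TZVP, gives this step an electronic reaction energy of -48.8 kcal/mol.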